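The reactant `C=[CH:3][CH2:7]/[C:1](N)=[N:4]/C` is an amidine. C1 is its central carbon, and three groups sit on it: an amino group, N4 through a double bond, and the methylene carbon C7 through a single bond. N4 also bears a methyl group. C7 is the saturated end of an allyl chain: its neighbour C3 bears one hydrogen and is joined by a double bond to a terminal methylene carbon that carries no label. The reaction as drawn is `C=[CH:3][CH2:7]/[C:1](N)=[N:4]/C>>C=[CH:3][N:4](C)[C:1](N)=[CH2:7]`. Steps of two public data sets, computed anew, with the same pattern of forming, breaking and order-changing bonds between the same elements make up its class.

The drawing has one molecule on each side, made of the same atoms, so this is an isomerisation. Four atoms carry the change: C3, C7, C1 and N4. In the reactant C3 is joined to C7, C7 to C1, and C1 to N4, while C3 and N4 have no bond between them. The bond C3-N4 forms and the bond C7-C3 breaks. The bond C7-C1 rises to a double bond, and the bond C1-N4 drops to a single bond. At the saddle point the reacting atoms make a ring of four atoms. No hydrogen changes its place in the drawing: C7 keeps its two hydrogens and C3 keeps its one. The double bond at the far end of C3 and the amino group on C1 are drawn the same on both sides. In the product `C=[CH:3][N:4](C)[C:1](N)=[CH2:7]`, N4 bears the vinyl group beside its methyl group and C1, and C7 is a terminal methylene carbon double-bonded to C1.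

Gas phase, electronic energies, barriers from the minimum at the reactant end of the path; the geometries come from B3LYP-D3(BJ)/def2-SVP. -0.3 kcal/mol: by so much this step's barrier moves from M06-2X/def2-TZVP, 66.1 kcal/mol, to ωB97M-V/def2-TZVP, 65.8 kcal/mol. For that change the class's median is -0.1 kcal/mol over 282 steps computed alike; eight of ten lie between -0.8 kcal/mol and +1.0 kcal/mol; this step lies inside that span. The class's median move, -0.1 kcal/mol, is small: what counts on a next step of this class computed alike is the allowance: the barrier at M06-2X/def2-TZVP with the median added came within 1.1 kcal/mol of the barrier at ωB97M-V/def2-TZVP in eight of ten or more of these steps. For this step too the sum came within the allowance: 66.0 kcal/mol, 0.2 kcal/mol from its barrier at ωB97M-V/def2-TZVP; taken as it is, the barrier at M06-2X/def2-TZVP misses that at ωB97M-V/def2-TZVP by 0.3 kcal/mol; this step is one of the 282 steps counted.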